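In `CCC[CH2:8][OH:7]`, C8 carries a propyl chain, the hydrogen H8 and the hydroxyl oxygen O7, and O7 holds H7. In `COC[C:9](C)=[O:3]`, C9 carries a methyl group and a methoxymethyl group, and O3 is double-bonded to C9. The whole step as drawn is `CCC[CH2:8][OH:7].COC[C:9](C)=[O:3]>>CCC[CH:8]=[O:7].COC[C@@H:9](C)[OH:3]`. H8-C8 breaks and H8-C9 forms. O7-H7 breaks and H7-O3 forms. C8-O7 rises to a double bond, and C9-O3 drops to a single bond. The step drawn here, read from left to right, is an uncatalysed transfer of two hydrogens from an alcohol to a carbonyl group.

The forecaster reasoned that with no metal or acid present the neutral pair would have to organise the whole transfer alone, and that this would make for a hard step. It thought that a shift between two oxygens would be easier than a shift between two carbons. It reasoned that O7 would push H7 toward O3 as H8 left C8. It expected the change at O7-H7 to come before the change at H8-C8. The forecaster expected a step slightly uphill overall, with the transition state near the middle. It pictured one saddle with the two transfers staggered, and it judged that this would amount to two stages.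

Turn now to the calculation. Here the level is B3LYP-D3(BJ)/def2-SVP in the gas phase, energies are told in electronic energy and a barrier is measured from the complex of the two partners, save where something else is named. The bond orders are of Wiberg's kind, in the IAO basis. H8 and H7 are the atoms to watch on the way up: 26% into the stretch of the path in which the bonds change, the electronic energy at B3LYP-D3(BJ)/def2-SVP in the gas phase stands at 19.8 kcal/mol above the complex of the two partners; H8-C9 is 1.64 Å long (bond order 0.13), H7-O3 is 1.47 Å long (0.17), H8-C8 is 1.13 Å long (0.80), O7-H7 is 0.99 Å long (0.70).

Where does the transition state lie? The transition state is reached at 46% of the stretch of the path in which the bonds change. The blind forecast that the transition state would be central holds: the four forming and breaking bonds have made 50% of their change in bond order at the transition state, on average: by that measure (under 40% early, over 60% late) it is central; where it lies on the way, in per cent of the stretch, is another measure.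

How do H8-C9, H7-O3, H8-C8 and O7-H7 stand at that saddle? H8-C9, H7-O3, H8-C8 and O7-H7 are about equally far along at the transition state.

In what order do O7-H7 and H8-C8 change? The blind forecast that O7-H7 would change before H8-C8 along the path stays open: the calculation does not settle it.

As for the shape of the path, the forecast that the path would run in two stages does not hold: the path has a single stage.

How high is the saddle? The climb comes out as a 35.1 kcal/mol barrier at ωB97M-V/def2-TZVP//B3LYP-D3(BJ)/def2-SVP in the gas phase, in electronic energy, above the complex of the two partners. Beside it stands a 30.6 kcal/mol barrier at B3LYP-D3(BJ)/def2-SVP in the gas phase, in electronic energy, above the complex of the two partners. The blind forecast of 40.0 kcal/mol for the barrier in electronic energy above the complex of the two partners at B3LYP-D3(BJ)/def2-SVP in the gas phase proved 9.4 kcal/mol too high.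

Now look at C8 and O7 on the way down from the saddle: 100% into the stretch of the path in which the bonds change, the electronic energy at B3LYP-D3(BJ)/def2-SVP in the gas phase stands at 13.6 kcal/mol above the complex of the two partners; H8-C9 is 1.10 Å long (bond order 0.86), H7-O3 is 0.98 Å long (0.78), H8-C8 is 1.82 Å long (0.07), O7-H7 is 1.72 Å long (0.09). The point at 100% of that stretch is not the path's end: its energy stands 11.1 kcal/mol above the minimum at the product end of the path. The calculation gives a 2.5 kcal/mol reaction energy at B3LYP-D3(BJ)/def2-SVP in the gas phase, in electronic energy, between the minima at the two ends of the path.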